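A: The forecaster thought of a difficult step the moment it saw the structures.

B: Which step?

A: This one, as drawn: `C/[CH:5]=[CH:9]\[C:3](=O)[CH:6](C)N>>C[CH:5]([CH:9]=[C:3]=O)[CH:6](C)N`.

B: Read it off for me, atom by atom.

A: In the reactant, C6 carries a methyl group and an amino group and is bonded to the carbonyl carbon C3. C3 is also bonded to C9, and C9 is doubly bonded to C5, which bears a methyl group. In the product, C6 is bonded to C5, and C3 is the central carbon of a ketene. So C6-C3 breaks, C6-C5 forms, C3-C9 rises to a double bond and C9-C5 drops to a single bond.

B: And what stays where it is?

A: The amino group and the methyl group stay on C6, and the oxygen stays on C3. One bond breaks and one forms, and the other two change only in order.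

B: How did the forecaster picture the shift?

A: The forecaster pictured C6 bridging C3 and C5 over the enone. The forecaster reasoned that C6 would have to pass over C9 while keeping partial bonding to both ends. It expected the transition state to take on diradical or zwitterionic character.

B: And the groups on C6?

A: The forecaster thought the nitrogen lone pair would stabilise electron deficiency at the migrating carbon. It expected the carbonyl fragment to take up the complementary negative charge. The forecaster judged that this would pull the barrier down, but it thought the shift would stay difficult.

B: Where would the saddle point lie along the path?

A: The forecaster reasoned that the product would give up the conjugated enone for a ketene, so the step would cost energy. It concluded that the transition state would be late. It expected C6-C5 to be shorter than C6-C3 at that point.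

B: Then on to the calculation. What convention do the energies follow?

A: Throughout, the level is ωB97M-V/def2-TZVP//B3LYP-D3(BJ)/def2-SVP in the gas phase and the energies are given in electronic energy, unless something else is named; a barrier is counted from the minimum at the reactant end of the path.

B: How high is the climb from the reactant?

A: The calculation gives a barrier in electronic energy above the minimum at the reactant end of the path at ωB97M-V/def2-TZVP//B3LYP-D3(BJ)/def2-SVP in the gas phase that comes to 86.3 kcal/mol. The blind forecast of 50.0 kcal/mol for the barrier in electronic energy above the minimum at the reactant end of the path at ωB97M-V/def2-TZVP//B3LYP-D3(BJ)/def2-SVP in the gas phase came out 36.3 kcal/mol too low.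

B: And how do the two ends of the path compare?

A: Here the step comes with a reaction energy of 0.5 kcal/mol in electronic energy between the minima at the two ends of the path at ωB97M-V/def2-TZVP//B3LYP-D3(BJ)/def2-SVP in the gas phase.

B: What kind of saddle point is it?

A: At the transition state the reacting atoms C6, C3, C9 and C5 form a ring of four atoms. The structure has a single imaginary frequency of 877i cm-1, and the path has a single stage. C6-C3 makes up 77% of the stretching of the two forming and breaking bonds in the imaginary mode, and C6-C5 makes up 23% of the stretching of the two forming and breaking bonds in the imaginary mode.

B: Take the breaking bond. Where does it start?

A: The path opens with a C6-C3 distance of 1.54 Å at the reactant end of the path. Then comes a C6-C3 distance of 1.96 Å at the transition state. The forecast of 2.25 Å for C6-C3 came out 0.29 Å too long.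

B: And the forming bond?

A: The path closes with a C6-C5 distance of 1.55 Å at the product end of the path. The saddle point shows a C6-C5 distance of 2.21 Å at the transition state. The forecast of 2.15 Å for C6-C5 came out 0.06 Å too short, which counts as a hit. C6-C5 at the transition state, 2.21 Å, is longer than C6-C3, 1.96 Å.

B: Distances are one measure. What measures the bonding?

A: Here charges are IAO charges and bond orders are Wiberg bond orders in the IAO basis, at B3LYP-D3(BJ)/def2-SVP.

B: Then how far have the bonds come at the saddle point?

A: The calculation finds a bond order of 0.49 for C6-C3 at the transition state and a bond order of 0.33 for C6-C5. Along the chain to the ketene, the optimised structure has a bond order of 1.49 for C3-C9 and a bond order of 1.19 for C9-C5. C6-C3 stands at 48% of its change in bond order, and C6-C5 stands at 34% of its change in bond order. The two forming and breaking bonds have made 41% of their change in bond order on average. The blind forecast that the transition state would be late does not hold: the saddle point is central.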